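Which bonds must be made and broken between the labelled atoms in `COc1cccc([C:1]([C:6](C)=[CH2:4])=[N+:2]=[N-:9])c1>>COc1cccc([C:1]2=[C:6](C)[CH2:4][N:9]=[N:2]2)c1`?

The step drawn here, read from left to right, is a 1,5-electrocyclisation of a vinyldiazo compound to a 3H-pyrazole.

The bond to be made is C4-N9, between the methylene end of the vinyl group and the terminal diazo nitrogen, and no atom loses a neighbour, so no bond breaks outright. C4-C6 drops to a single bond, and C6-C1 rises to a double bond. In the reactant, C1 carries three groups: the diazo unit through N2, the vinyl carbon C6, and a phenyl ring with a methoxy group meta to C1. N2 bears the formal positive charge and N9 the formal negative charge. C6 carries a methyl group, and C4 carries two hydrogens. The atoms C4, C6, C1, N2 and N9 form an open chain with C4 and N9 at its ends. The product carries no formal charges and has a new five-membered ring, closed by C4-N9, in which C4 is a ring methylene bearing N9 and C1 is joined to N2 by a single bond.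

Counted from the reactant at its lowest located minimum: electronic energies, gas phase, geometries from B3LYP-D3(BJ)/def2-SVP throughout. -3.1 kcal/mol: by so much this step's barrier moves from M06-2X/def2-TZVP, 28.1 kcal/mol, to ωB97M-V/def2-TZVP, 25.0 kcal/mol. The class's own record, 65 steps computed alike: a median move of -3.4 kcal/mol, eight of ten from -3.8 kcal/mol to -3.0 kcal/mol: this step lies inside that span. The barrier at ωB97M-V/def2-TZVP of a next step computed alike is estimated by its barrier at M06-2X/def2-TZVP with the class's median added, give or take 0.4 kcal/mol: eight of ten or more of the counted steps lay inside. With nothing added this step's barriers at M06-2X/def2-TZVP and at ωB97M-V/def2-TZVP lie 3.1 kcal/mol apart; adding the median gives 24.7 kcal/mol and leaves 0.3 kcal/mol: within the allowance. The 65 steps counted do not include this step.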